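Which bonds have to be made and broken in `CO[C:4](=[O:3])[N-:9][N+:8]#[C:7]c1cccc(Cl)c1>>CO[c:4]1[o:3][c:7](-c2cccc(Cl)c2)[n:8][n:9]1`? The step drawn here, read from left to right, is a ring closure of an N-acyl nitrile imine to a 1,3,4-oxadiazole. The ring closes through the carbonyl oxygen of the alkoxycarbonyl group on nitrogen, not through that group's alkoxy oxygen. One bond forms, C7-O3, and no bond breaks. Three further bonds are drawn differently on the two sides. C4-O3, a double bond in the reactant, drops to a single bond. N9-C4, a single bond in the reactant, rises to a double bond. C7-N8, a triple bond in the reactant, is a double bond in the product. The reactant is an open chain with two adjacent formal charges, negative on N9 and positive on N8. N9 is bonded to C4, the carbon of a methoxycarbonyl group, whose doubly bonded oxygen is O3. At the other end of the chain, C7 carries a phenyl ring with a chlorine meta to the point of attachment. The product is neutral and contains a five-membered ring. The ring atoms, in sequence, are O3, C4, N9, N8 and C7. Each ring carbon has one substituent outside the ring: the methoxy group on C4 and the chlorophenyl ring on C7. The geometries come from B3LYP-D3(BJ)/def2-SVP and stay the same at both levels; electronic energies in the gas phase are used throughout; a reaction energy is the difference between the reactant and the product, each at its lowest located minimum. For this step the calculation gives a reaction energy of -21.6 kcal/mol at B3LYP/def2-SVP and of -22.6 kcal/mol at B3LYP-D3(BJ)/def2-SVP; the shift is -1.0 kcal/mol. Among the 134 steps counted for this class, the shift has a median of -0.9 kcal/mol, eight of ten from -1.0 kcal/mol to -0.5 kcal/mol; this step is among those counted and lies at the lower end of that span. As to a further step of the class, its reaction energy at B3LYP/def2-SVP less 0.9 kcal/mol stands for the one at B3LYP-D3(BJ)/def2-SVP, usually to within 0.4 kcal/mol, as far as that span reaches from the median; such a margin covers the move from one level to the other and says nothing of the error left at the second. This step by the rule: -21.6 kcal/mol less 0.9 kcal/mol comes to -22.5 kcal/mol, where B3LYP-D3(BJ)/def2-SVP gives -22.6 kcal/mol; the difference, 0.1 kcal/mol, is inside the margin.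

How often such an estimate holds was counted on some computed cases of the class; for further cases it may hold less often.

With the geometries unchanged, a better level, ωB97M-V/def2-TZVP, gives this step a reaction energy of -31.5 kcal/mol.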